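`FC(F)(F)OC[C@@:6]1([Cl:8])[N:3]=[N:1]1>>FC(F)(F)OC[C:6][Cl:8].[N:3]#[N:1]`

`CC(=O)OCC[C@@:6]1([Cl:8])[N:3]=[N:1]1>>CC(=O)OCC[C:6][Cl:8].[N:3]#[N:1]`

Each of the two reactions drawn here, read from left to right, is a loss of dinitrogen from a diazirine to a carbene.

The trifluoromethoxy member and the acetoxymethyl member share one reacting core: a three-membered ring of C6, N1 and N3, with a double bond between the two nitrogen atoms. C6 is the ring carbon, and outside the ring it bears the chlorine atom Cl8 and a methylene carbon. In both members the bonds C6-N3 and C6-N1 break, and no new bond forms between separate atoms. N3-N1 goes from the double bond of the ring to the triple bond of dinitrogen. The one change lies on the methylene carbon bonded to C6. In the trifluoromethoxy member this carbon carries a trifluoromethoxy group, attached through its oxygen atom, with three fluorine atoms on its carbon. In the acetoxymethyl member it carries an acetoxymethyl group, attached through a second methylene carbon that is bonded to the oxygen atom of an ester group. Either group stands one carbon away from C6, on a neighbour of the reacting carbon, and none of its atoms gains or loses a bond. Each reaction gives dinitrogen, made of N1 and N3, and a carbene in which C6 has two bonds left, to Cl8 and to the methylene carbon.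

Either member's barrier starts from the reactant at its lowest located minimum; every barrier below is computed at B3LYP-D3(BJ)/def2-SVP in the gas phase; which barrier is the lower is said only for gaps over 1.0 kcal/mol; one set of geometries, from B3LYP-D3(BJ)/def2-SVP, serves both kinds of energy, and the harmonic frequencies come from there too; for the free energies every molecule counts as an ideal gas at 1 atm and 298.15 K. In electronic energy the calculation gives 31.8 kcal/mol for the trifluoromethoxy member and 35.1 kcal/mol for the acetoxymethyl member; the gap is 3.3 kcal/mol, and the lower barrier is the trifluoromethoxy member's. The barriers in free energy are 30.1 kcal/mol for the trifluoromethoxy member and 32.1 kcal/mol for the acetoxymethyl member, a gap of 2.0 kcal/mol with the trifluoromethoxy member as the lower. The trifluoromethoxy member's barrier moves by -1.7 kcal/mol from electronic energy to free energy, the acetoxymethyl member's by -3.0 kcal/mol; the acetoxymethyl member's barrier less the trifluoromethoxy member's makes a gap of +3.3 kcal/mol before the change and of +2.0 kcal/mol after, a move of 1.3 kcal/mol. For the 102 pairs counted in this class, which 78 reactions make up, a barrier's move has a median size of 2.3 kcal/mol, a gap's move one of 0.5 kcal/mol, and eight of ten gaps move by no more than 1.2 kcal/mol; of the 60 pairs whose gap is called in electronic energy, the order is kept in free energy by 50, turned round by none and too close to call for 10; this pair is one of those counted. When a further pair of the class is taken up, the gap in electronic energy stands for the gap in free energy, give or take 1.2 kcal/mol in eight cases of ten; a single barrier is another matter: its median move, 2.3 kcal/mol, is at least twice the gap's, 0.5 kcal/mol; these numbers leave aside how near the harmonic treatment comes to the truth. For this pair the gap's move is 1.3 kcal/mol: beyond the 1.2 kcal/mol of eight in ten; and the order stands: the lower barrier is the trifluoromethoxy member's in electronic energy and in free energy.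

How often such an estimate holds was counted on some computed cases of the class; for further cases it may hold less often.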